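`C[CH:9](O)[CH:7](O)/[C:2](O)=[CH:1]\[NH2:5]`

Hydroxyl groups sit on C2, C7 and C9, an amino group on C1 and a methyl group on C9 in the reactant of `C[CH:9](O)[CH:7](O)/[C:2](O)=[CH:1]\[NH2:5]>>[H]/[N:5]=[CH:1]/[C:2](O)=[CH:7]\O.C[CH2:9]O`. A carbon-hydrogen bond forms, a carbon-carbon bond breaks, a hydrogen-nitrogen bond breaks, a carbon-carbon single bond becomes a double bond, a carbon-nitrogen single bond becomes a double bond and a carbon-carbon double bond becomes a single bond: this pattern the step shares with the other members of its class, steps that start from one molecule, all from a public data set, all recomputed alike. The class takes in which changing bonds share an atom and leaves out all else in a structure; in size the members go up to 9 non-hydrogen atoms.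

What does the reacting molecule consist of? It is a single open chain of five carbons, ending in the methyl group on one side and in C1 on the other. C1 carries one hydrogen and is joined by a double bond to C2. C7 links C2 to C9, and C7 and C9 each carry one hydrogen. N5 carries two hydrogens, one of which is H5.

Which bonds change? The C7-C9 bond breaks, and the chain comes apart there into two molecules. The N5-H5 bond breaks and the C9-H5 bond forms, handing H5 from nitrogen to carbon. N5-C1 rises to a double bond, C2-C1 drops to a single bond, and C7-C2 rises to a double bond. At the saddle point the reacting atoms form a ring of six atoms: H5, N5, C1, C2, C7 and C9.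

What comes out? One product is ethanol, in which C9 now bears the former H5 where C7 stood. The other is a three-carbon molecule with two new double bonds: N5, left with one hydrogen, is doubly bonded to C1, and C7, with its hydroxyl group and one hydrogen, is doubly bonded to C2.

The geometries come from B3LYP-D3(BJ)/def2-SVP; the barriers, electronic energies in the gas phase, count from the minimum at the reactant end of the path.

At B3LYP-D3(BJ)/def2-SVP this step's barrier is 66.6 kcal/mol, at ωB97M-V/def2-TZVP 77.7 kcal/mol: a move by +11.1 kcal/mol.

That move has a median of +6.8 kcal/mol in its class (30 steps computed alike) and runs from +3.5 kcal/mol to +9.2 kcal/mol in eight of ten: this step lies over the upper end of that span.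

The barrier at ωB97M-V/def2-TZVP of a next step computed alike is estimated by its barrier at B3LYP-D3(BJ)/def2-SVP with the class's median added, give or take 3.3 kcal/mol: it held in eight of ten or more of these steps.

This step's own barriers, 66.6 kcal/mol at B3LYP-D3(BJ)/def2-SVP and 77.7 kcal/mol at ωB97M-V/def2-TZVP, differ by 11.1 kcal/mol; with the median added the sum reads 73.4 kcal/mol and misses by 4.3 kcal/mol: outside the allowance.

This step is one of the 30 steps counted.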